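`Br[C:5]#[N+:6][O-:1].CC(=O)[C:7](C)=[CH2:2]`

Bromine sits on C5 of `Br[C:5]#[N+:6][O-:1]`, and C5 is bonded through N6 to the terminal oxygen O1. The partner `CC(=O)[C:7](C)=[CH2:2]` has a double bond between C2, a bare methylene end, and C7, which carries a methyl group and an acetyl group. C5 and O1 must each bond to one carbon of that double bond, and the atoms can be matched in two ways. The path named substituted carbon at oxygen is drawn as `Br[C:5]#[N+:6][O-:1].CC(=O)[C:7](C)=[CH2:2]>>CC(=O)[C@@:7]1(C)[O:1][N:6]=[C:5](Br)[CH2:2]1`: C5-C2 and O1-C7 form, giving `CC(=O)[C@]1(C)CC(Br)=NO1`. The path named substituted carbon at carbon is drawn as `Br[C:5]#[N+:6][O-:1].CC(=O)[C:7](C)=[CH2:2]>>CC(=O)[C@@:7]1(C)[C:5](Br)=[N:6][O:1][CH2:2]1`: C5-C7 and O1-C2 form, giving `CC(=O)[C@:7]1(C)[CH2:2][O:1][N:6]=[C:5]1Br`. Each product holds a five-membered ring in which C2-C7 has dropped to a single bond and C5-N6 has dropped from a triple to a double bond. The two rings differ in the neighbour of C7: O1 in one product and C5 in the other.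

From the structures alone, one would expect C5, with its bromine, to need the most room at the transition state. C7 was expected to become a quaternary centre, whereas C2 was expected to stay open. Joining C5 to C7 would bring the bromine, the methyl group and the acetyl group close together, and it would spend the small oxygen on the open methylene. The slim oxygen O1 should reach C7 readily, while C5 should bond to the open C2. The forecaster argued that the acetyl group should polarize the double bond and ready C2 for the bond from C5. The forecaster judged that a small pull of the ketone toward a bond from C5 to C7 would be too weak to offset this. The forecaster expected that the substituted carbon at oxygen path would have the lower barrier. The forecaster guessed the size of the gap between the two barriers too.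

Unless the sentence names something else, read every energy as electronic energy at ωB97M-V/def2-TZVP on geometries from B3LYP-D3(BJ)/def2-SVP in the gas phase and every barrier as measured from the separated molecules. On the barriers themselves, the blind forecast that the substituted carbon at oxygen path would have the lower barrier holds: the barrier in electronic energy above the separated molecules at ωB97M-V/def2-TZVP//B3LYP-D3(BJ)/def2-SVP in the gas phase on the substituted carbon at carbon path, 12.1 kcal/mol, is higher than that on the substituted carbon at oxygen path, 8.0 kcal/mol. The blind forecast of 3.0 kcal/mol for the gap by which the substituted carbon at oxygen path would lie below the other, both barriers taken in electronic energy above the separated molecules at ωB97M-V/def2-TZVP//B3LYP-D3(BJ)/def2-SVP in the gas phase, came out 1.1 kcal/mol too small, which counts as a hit.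

The two saddle points can now be followed in turn. Bond orders are Wiberg bond orders in the IAO basis and charges are IAO charges, at B3LYP-D3(BJ)/def2-SVP. In both transition states the reacting atoms form a ring of five atoms, s-cis, with the oxygen of the non-reacting carbonyl group on the same side of its bond to C7 as the double bond. The transition state is early in both paths. C5-C2 stands at 26% of its change in bond order at the transition state of the substituted carbon at oxygen path, and O1-C7 stands at 15% of its change in bond order. C5-C7 stands at 24% of its change in bond order at the transition state of the substituted carbon at carbon path, and O1-C2 stands at 26% of its change in bond order. Read side by side, at the transition state of the substituted carbon at carbon path, O1-C2 and C5-C7 are about equally far along.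

In the calculation, the substituted carbon at oxygen path is favoured over the substituted carbon at carbon path, of the paths computed, and the barrier in electronic energy above the separated molecules at ωB97M-V/def2-TZVP//B3LYP-D3(BJ)/def2-SVP in the gas phase of the substituted carbon at carbon path lies 4.1 kcal/mol above that of the substituted carbon at oxygen path.

The charges at the two saddle points come next. For C5, the charge on C5 at the transition state of the substituted carbon at oxygen path, -0.11 e, and that at the transition state of the substituted carbon at carbon path, -0.13 e, are about the same. For O1, the charge on O1 at the transition state of the substituted carbon at carbon path, -0.27 e, is more positive than that at the transition state of the substituted carbon at oxygen path, -0.31 e. The carbons of the reacting double bond show -0.27 e on C2 at the transition state of the substituted carbon at oxygen path and -0.01 e on C7. The other path has -0.21 e on C2 at the transition state of the substituted carbon at carbon path and -0.06 e on C7.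

For the two products, the reaction energy in electronic energy between the separate, relaxed molecules of the two sides at ωB97M-V/def2-TZVP//B3LYP-D3(BJ)/def2-SVP in the gas phase on the substituted carbon at carbon path, -54.3 kcal/mol, is higher than that on the substituted carbon at oxygen path, -58.8 kcal/mol. The barrier in electronic energy above the separated molecules at B3LYP-D3(BJ)/def2-SVP in the gas phase on the substituted carbon at oxygen path, 2.7 kcal/mol, is lower than that on the substituted carbon at carbon path, 6.8 kcal/mol.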